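Next to the reacting atoms in `C/C(c1ccncc1)=[C:9]1\[CH2:2][C:3](=O)[O:1]1>>CC(c1ccncc1)=[C:9]=[CH2:2].O=[C:3]=[O:1]` sit a methyl group and a pyridine ring, both on the carbon double-bonded to C9, and the pyridine is joined through the ring carbon opposite its nitrogen. The step drawn here, read from left to right, is a loss of carbon dioxide from a 4-alkylidene beta-lactone to an allene. The starting molecule has a four-membered ring of O1, C3, C2 and C9. C3 is the carbonyl carbon of the lactone: it holds an exocyclic oxygen by a double bond and is single-bonded to O1 and to C2. C2 is a methylene group with two hydrogens, lying between C3 and C9. C9 bears no hydrogen; it is bonded to O1 and C2 and carries the exocyclic double bond. Two bonds break: C2-C3 and O1-C9. C3 leaves with both its oxygens as carbon dioxide, in which C3-O1 rises to a double bond. In the other product C2-C9 rises to a double bond, and C9 stands between two double bonds, with C2 as the methylene end of the allene. The structures are the gas-phase ones throughout, and a solvent model is laid on them in single-point calculations; barriers are told in electronic energy, at B3LYP-D3(BJ)/def2-SVP; every barrier is taken from the reactant at its lowest located minimum. For this step the calculation gives a barrier of 49.7 kcal/mol in the gas phase and of 46.8 kcal/mol in a conductor-like polarizable continuum model of acetonitrile; that makes a shift of -2.9 kcal/mol. In the class as counted, 60 steps, the median of the shifts is -2.1 kcal/mol, and -3.6 kcal/mol to -0.5 kcal/mol is the span of eight in ten; this step, itself counted, lies within that span. With a further step of the class in view, the estimate of the barrier in the conductor-like model of acetonitrile is the value in the gas phase less 2.1 kcal/mol; the margin on that is 1.6 kcal/mol, the span's greatest distance from the median; that margin is on the change of medium alone; more than half of the median shift is margin here (1.6 kcal/mol of 2.1 kcal/mol): the direction carries to a further step, the size much less so. This step's barrier by the rule is 49.7 kcal/mol less 2.1 kcal/mol, which is 47.6 kcal/mol; the barrier computed in the conductor-like model of acetonitrile is 46.8 kcal/mol, a distance of 0.8 kcal/mol, inside the margin; the barrier in the gas phase, left as it is, lies 2.9 kcal/mol from the value computed in the conductor-like model of acetonitrile.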